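Which bonds change in this step, between which named atoms, and what sits at those atoms? The reaction, `COC(=O)[C@H:6]([CH3:8])[N+:3](C)(C)[O-:1]>>COC(=O)[CH:6]=[CH2:8].C[N:3](C)[OH:1]`, has C6 bearing the methyl ester group, one hydrogen and the cationic nitrogen N3, with the methyl carbon C8 next to it. As drawn, from left to right, this step is a Cope elimination. The reactant `COC(=O)[C@H:6]([CH3:8])[N+:3](C)(C)[O-:1]` is an amine oxide: N3 carries a formal positive charge, two methyl groups and O1, and O1 carries a formal negative charge. C6 is a stereocentre as drawn, and H8 is one of the three hydrogens on C8. H8 passes from C8 to O1: the H8-C8 bond breaks and the H8-O1 bond forms. The C6-N3 bond breaks as well, and C8-C6 rises to a double bond. Carbons C6 and C8 end in `[CH2:8]=[CH:6]C(=O)OC`, methyl acrylate, where C8 is the methylene end. N3 and O1 end in `C[N:3](C)[OH:1]`, dimethylhydroxylamine, a neutral molecule with the former H8 on O1. Every structure stays as optimised in the gas phase; a solvent model changes the energy alone; barriers are heights above the reactant at its lowest located minimum; all barriers rest on electronic energies from B3LYP-D3(BJ)/def2-SVP. This step has a barrier of 17.3 kcal/mol in a conductor-like polarizable continuum model of acetonitrile and one of 15.8 kcal/mol in the SMD (solvation model based on density) continuum model of acetonitrile; the shift with the change of model is -1.5 kcal/mol. Across the 64 steps counted in this class, the shifts centre on a median of -1.2 kcal/mol, with eight of ten inside -1.6 kcal/mol to -0.8 kcal/mol; this step, itself counted, lies within that span. As for a further step of this class, the class's rule gives that step's barrier in the SMD model of acetonitrile as the one in the conductor-like model of acetonitrile less 1.2 kcal/mol; the margin on that is 0.4 kcal/mol (so far does the span reach from its median); what the margin covers is the shift's spread among the counted steps, not a model's error. Taking this step as the case, 17.3 kcal/mol less 1.2 kcal/mol is 16.1 kcal/mol, and the calculation in the SMD model of acetonitrile has 15.8 kcal/mol, a distance of 0.3 kcal/mol, inside the margin; the barrier in the conductor-like model of acetonitrile, left as it is, lies 1.5 kcal/mol from the value computed in the SMD model of acetonitrile. On the same geometries the more reliable ωB97M-V/def2-TZVP puts this step's gas-phase barrier 11.9 kcal/mol higher than B3LYP-D3(BJ)/def2-SVP does.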